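As drawn, the reactant `Brc1ccc([C:9]2=[CH:8][CH2:3][N:5]=[N:1][CH2:4]2)cc1` carries its one substituent, a phenyl ring with bromine para to the point of attachment, on C9. C9 is a ring carbon joined by a double bond to C8, and C8 bears one hydrogen. Beside these two alkene carbons stand two methylene groups, C3 on C8 and C4 on C9, and each of them is bonded to one nitrogen: C3 to N5 and C4 to N1. N1 and N5 are joined by a double bond and bear no hydrogen. The ring so drawn has six members, four carbons and two nitrogens, and it carries no formal charge.

The product side is `Brc1ccc([C:9]([CH:8]=[CH2:3])=[CH2:4])cc1` and `[N:5]#[N:1]`. Reading across the two sides, the two nitrogens leave the ring as one molecule of dinitrogen, and the four carbons stay behind as an open chain, a diene. Two bonds break for this to happen, C3-N5 and C4-N1, and the drawing shows no new bond between atoms that were apart. Everything else is a change of bond order. C3 and C4 become the two terminal carbons of the diene, and C8 and C9 become its two inner carbons, with the bromophenyl group still on C9. The bond between those inner carbons was the double bond of the ring. The two nitrogens shared a double bond in the ring and share a triple bond in the product. The bromophenyl group itself stays as drawn on both sides of the step.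

No structure was relaxed in a solvent: each number there rests on single points at the gas-phase geometries and is set against the gas phase; energies are electronic, at B3LYP-D3(BJ)/def2-SVP, the barrier counted from the minimum at the reactant end of the path; 0.5 kcal/mol or less counts as about the same. The calculation finds a barrier of 10.0 kcal/mol in the gas phase. Acetonitrile raises the barrier by 2.0 kcal/mol in the conductor-like model and raises it by 2.8 kcal/mol in SMD. N1 and N5 are the two atoms that leave the ring as dinitrogen. Toluene raises the barrier by 1.1 kcal/mol in the conductor-like model and raises it by 1.6 kcal/mol in SMD. C9 is the one reacting atom that bears the bromophenyl group. Of the two solvents in the conductor-like model, acetonitrile gives the higher barrier, by 0.9 kcal/mol. By charge is meant the IAO charge. The labelled atoms as drawn are the four ring carbons C3, C4, C8 and C9 and the two ring nitrogens N1 and N5; at them C3-N5 and C4-N1 break, C3-C8 and C9-C4 rise to double bonds, C8-C9 drops to a single bond, and N1-N5 rises to a triple bond. The labelled atoms bear about as much charge, whatever its sign, at the transition state as at the reactant end of the path. Of every 100 steps computed alike whose labelled atoms bear about as much charge, signs aside, at the transition state, acetonitrile in the conductor-like model lowers the barrier in 54, leaves it about the same in 33 and raises it in 13: this step is one of the 13 with the higher barrier; in SMD acetonitrile raises this step's barrier.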